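Let us put the two aldehydes next to each other on the board, `C[CH:1](C)[C:7](C)(O)[CH:2]=O` and `C[CH:1](C)[C:7](C)(C)[CH:2]=O`. The single change is one group on C7: a hydroxy group in the one, a methyl group in the other. Everything else is the same skeleton. C7 is a reacting atom. It carries the formyl carbon C2, and it is joined to C1, which carries H1.

What has to happen in the hydroxy member is written as `C[C:7](O)([CH:2]=O)[CH:1](C)C>>C[C:7](O)=[C:1](C)C.O=[CH2:2]`. The hydrogen H1 leaves C1 and goes to C2. In bond terms, C1-H1 breaks, C2-H1 forms and C7-C2 breaks. Formaldehyde departs, and C7-C1 rises to a double bond. The reacting atoms C1, H1, C2 and C7 form a ring of four atoms at the transition state, in both members. The product alkene bears the varied group directly on its double bond, as we see in `CC(C)=C(C)O` and `CC(C)=C(C)C`.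

So the group sits on the very atom that gives up its bond to C2. What does that do to the barrier? How far has C7-C2 come at the saddle point, set against the two bonds to H1? What charge does C7 carry there? And where does each step end in energy?

We begin with the energies, and for those barriers are counted from the minimum at the reactant end of the path; unless something else is named they are given in electronic energy, in the gas phase, at ωB97M-V/def2-TZVP//B3LYP-D3(BJ)/def2-SVP. For this pair the computed result is that from the methyl member to the hydroxy member the barrier in electronic energy above the minimum at the reactant end of the path at ωB97M-V/def2-TZVP//B3LYP-D3(BJ)/def2-SVP in the gas phase goes down by 1.4 kcal/mol, from 69.1 kcal/mol to 67.7 kcal/mol.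

Now we look inside each transition state, and a word on terms comes with it: by bond order is meant the Wiberg bond order in the IAO basis, by charge the IAO charge, at B3LYP-D3(BJ)/def2-SVP. The bond on the varied atom is C7-C2, and we ask about it against each bond to H1 in turn. In the calculation, at the transition state of the hydroxy member, C7-C2 is less advanced than C1-H1, and C2-H1 is further along than C7-C2 at the transition state of the hydroxy member. We turn to the other aldehyde with the same two questions: at the transition state of the methyl member, C1-H1 is further along than C7-C2, and at the transition state of the methyl member, C2-H1 is further along than C7-C2. As for the place along the path, the transition state is central in both members.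

Next we take the charge on the carbon that bears the group. The population analysis says that the charge on C7 at the transition state of the hydroxy member, 0.18 e, is more positive than that at the transition state of the methyl member, -0.01 e. For the remaining atoms of the ring and the overall course of the bonds, the two members are about the same in the mean share of their change in bond order that the three forming and breaking bonds have made, the charge on H1, the charge on C1, the charge on C2 and the synchronicity, all at the transition state.

That leaves the far end of the path, where formaldehyde sits beside the new alkene. There the reaction energy in electronic energy between the minima at the two ends of the path at ωB97M-V/def2-TZVP//B3LYP-D3(BJ)/def2-SVP in the gas phase for the hydroxy member, 23.7 kcal/mol, is lower than that for the methyl member, 27.5 kcal/mol.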